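The first molecule, `CO[C:7]1([OH:5])O[CH2:9]1`, is a ring of three atoms made of C7, C9 and an oxygen. C7 carries a methoxy group and a hydroxyl group, O5-H5, and it is bonded to the ring oxygen as well, so three oxygen atoms sit on this one carbon. C9 is a methylene group held between C7 and the ring oxygen. The second molecule, `[O:8]=[CH2:3]`, is a carbonyl group, C3 and O8, with two hydrogen atoms on C3.

The product is `CO[C:7](O[CH2:9][CH2:3][OH:8])=[O:5]`. Comparing the drawings gives the list of changes. C9-C3 forms and O8-H5 forms. C9-C7 breaks, which opens the small ring, and O5-H5 breaks. C7-O5 rises to a double bond, and C3-O8 drops to a single bond. C9 stays on what was the ring oxygen, and H5 moves from one oxygen to the other.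

Going round the reacting atoms in the order C7, O5, H5, O8, C3, C9 returns to C7. At the transition state these atoms form a ring of six.

Three questions are open. Is there a resting place on the way, or does everything happen in a single pass? Where on the path does the transition state lie? And which of the changing bonds has come how far when the top is reached?

Two conventions are needed for what comes next: bond orders are Wiberg bond orders in the IAO basis, and unless something else is named, an energy here is an electronic energy at B3LYP-D3(BJ)/def2-SVP in the gas phase, and a barrier is counted from the complex of the two partners.

On the course of the path, the path runs in one stage.

Near the reactant end the things to look at are the gap between the two carbon atoms that are to be joined, and the distance from H5 to the oxygen that will receive it. The calculation finds that at 3% of the stretch of the path in which the bonds change the electronic energy at B3LYP-D3(BJ)/def2-SVP in the gas phase is 16.1 kcal/mol above the complex of the two partners, with C9-C3 at 2.39 Å (bond order 0.08), O8-H5 at 1.66 Å (0.11), C9-C7 at 1.53 Å (0.85), O5-H5 at 0.98 Å (0.75).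

Next, where is the top? In the calculation, the transition state comes at 42% of the stretch of the path in which the bonds change. There the same four distances are worth reading again, with an eye on the ring bond at C7 and on the position of H5 between its two oxygen atoms: at 42% of the stretch of the path in which the bonds change the electronic energy at B3LYP-D3(BJ)/def2-SVP in the gas phase is 27.8 kcal/mol above the complex of the two partners, with C9-C3 at 2.12 Å (bond order 0.40), O8-H5 at 1.33 Å (0.31), C9-C7 at 1.77 Å (0.48), O5-H5 at 1.10 Å (0.55).

How do the bond changes stand relative to one another at this point? For the ring bond and the new bond to hydrogen, at the transition state, C9-C7 is further along than O8-H5. For the two bonds to H5, O5-H5 and O8-H5 are about equally far along at the transition state. As for the character of the saddle point, judged by how far the bond changes have come, the transition state is early.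

How high is the climb? The path's own level yields a 27.8 kcal/mol barrier in electronic energy above the complex of the two partners at B3LYP-D3(BJ)/def2-SVP in the gas phase. On the same geometries the second level gives a 31.2 kcal/mol barrier in electronic energy above the complex of the two partners at ωB97M-V/def2-TZVP//B3LYP-D3(BJ)/def2-SVP in the gas phase.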